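`C[B@@H-:9](c1ccc(C(F)(F)F)cc1)[N+:3](C)=[CH2:6]`

Two bonds are at stake here, H9-C6 and B9-H9, so let us put the whole step on the board: `C[B@@H-:9](c1ccc(C(F)(F)F)cc1)[N+:3](C)=[CH2:6]>>C[B:9](c1ccc(C(F)(F)F)cc1)[N:3](C)[CH3:6]`. H9-C6 forms and B9-H9 breaks. Look at the left side. B9 carries H9, a methyl group and a benzene ring with a trifluoromethyl group para to boron, and it bears the formal negative charge. N3 bears the formal positive charge, with a methyl group on it and a double bond to the methylene end C6. On the right, boron and nitrogen each have three substituents and no formal charge, and C6 is now a methyl group that holds the former H9. C6-N3 drops to a single bond. B9 and C6 are both bonded to N3, so H9 travels between two neighbours of the same nitrogen.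

The step drawn here, read from left to right, is a hydride shift from boron to carbon in the Lewis adduct of a borane and an imine.

The step starts from the Lewis adduct of the borane and the imine, and the B-N bond stays; the saddle point and the path are computed here for that adduct alone, in the gas phase.

We have some questions to write up. How high is the saddle point for this shift? From which starting point do we count it? How far does the number move when we keep the geometries and change the level? And where does the step end up?

We need one convention on the board: unless something else is named, barriers are counted from the reactant at its lowest located minimum and given in electronic energy, in the gas phase, at ωB97M-V/def2-TZVP//B3LYP-D3(BJ)/def2-SVP. With that agreed, the saddle point of the hydride shift stands at a 29.9 kcal/mol barrier above the reactant at its lowest located minimum, in electronic energy at ωB97M-V/def2-TZVP//B3LYP-D3(BJ)/def2-SVP in the gas phase.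

Now the starting point. The path has a minimum at its reactant end, and that minimum is a starting point of its own. The same saddle point then comes with a 29.3 kcal/mol barrier above the minimum at the reactant end of the path, in electronic energy at ωB97M-V/def2-TZVP//B3LYP-D3(BJ)/def2-SVP in the gas phase.

Next we leave the structures alone and change the level. One set of structures, the saddle point and the minima on both sides as optimised at B3LYP-D3(BJ)/def2-SVP, gives a barrier in electronic energy above the reactant at its lowest located minimum in the gas phase of 30.6 kcal/mol at B3LYP-D3(BJ)/def2-SVP, 30.6 kcal/mol at B3LYP-D3(BJ)/6-31G(d), 30.3 kcal/mol at ωB97X-D/def2-SVP, 30.2 kcal/mol at ωB97X-D/def2-TZVP and 29.9 kcal/mol at ωB97M-V/def2-TZVP.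

We can also hold each level against the level of the geometry, one at a time. In the first comparison, from B3LYP-D3(BJ)/def2-SVP to B3LYP-D3(BJ)/6-31G(d)//B3LYP-D3(BJ)/def2-SVP the barrier, counted from the reactant at its lowest located minimum, moves by 0.0 kcal/mol: the two values count as about the same; both barriers are in electronic energy in the gas phase. Next, from B3LYP-D3(BJ)/def2-SVP to ωB97X-D/def2-SVP//B3LYP-D3(BJ)/def2-SVP the barrier, counted from the reactant at its lowest located minimum, moves by 0.3 kcal/mol: the two values count as about the same; both barriers are in electronic energy in the gas phase. And for the last of them, from B3LYP-D3(BJ)/def2-SVP to ωB97X-D/def2-TZVP//B3LYP-D3(BJ)/def2-SVP the barrier, counted from the reactant at its lowest located minimum, moves by 0.4 kcal/mol: the two values count as about the same; both barriers are in electronic energy in the gas phase.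

Where does the step lead, then, with the hydrogen on carbon? The step shows a reaction energy of -32.2 kcal/mol between the minima at the two ends of the path, in electronic energy at B3LYP-D3(BJ)/def2-SVP in the gas phase. It also shows a reaction energy of -31.4 kcal/mol between the minima at the two ends of the path, in electronic energy at ωB97M-V/def2-TZVP//B3LYP-D3(BJ)/def2-SVP in the gas phase.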